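The reaction as drawn is `CC(C)C[C@@H:8]1[C:3](C)=[CH:7][C:4]1=O>>CC(C)C/[CH:8]=[C:3](\C)[CH:7]=[C:4]=O`. An isobutyl group sits on C8, the ring carbon that also carries hydrogen, and a methyl group sits on its ring neighbour C3. C3 shares the ring double bond with C7, which bears one hydrogen, and C4 carries the carbonyl oxygen. The drawn product has no ring: C4-C8 breaks, C4-C7 and C3-C8 each rise to a double bond, and C7-C3 drops to a single bond.

As drawn, from left to right, this step is an electrocyclic ring opening of a cyclobutenone to a vinylketene.

The forecaster reasoned that the four-membered ring would lower the barrier below that of an ordinary carbon-carbon cleavage, and that the oxygen would begin to take up charge at the saddle point. The forecaster thought the two alkyl groups would do little to the barrier. For the overall energy, the forecaster reasoned that the ketene's instability would almost cancel the relief of opening the ring. Substitution on the new double bond was thought to help the product slightly, and the step was expected to be somewhat uphill.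

Barriers are counted from the reactant at its lowest located minimum; unless something else is named they are given in electronic energy, in the gas phase, at ωB97M-V/def2-TZVP//B3LYP-D3(BJ)/def2-SVP. The calculation finds a 27.8 kcal/mol barrier in electronic energy above the reactant at its lowest located minimum at ωB97M-V/def2-TZVP//B3LYP-D3(BJ)/def2-SVP in the gas phase. The blind forecast of 29.0 kcal/mol for the barrier in electronic energy above the reactant at its lowest located minimum at ωB97M-V/def2-TZVP//B3LYP-D3(BJ)/def2-SVP in the gas phase was 1.2 kcal/mol too high, which counts as a hit.

This one saddle point carries several barriers. The first correction brings a 25.8 kcal/mol barrier in electronic energy with zero-point energy above the reactant at its lowest located minimum at ωB97M-V/def2-TZVP//B3LYP-D3(BJ)/def2-SVP in the gas phase. The next entry is a 26.0 kcal/mol barrier in enthalpy above the reactant at its lowest located minimum at ωB97M-V/def2-TZVP//B3LYP-D3(BJ)/def2-SVP in the gas phase. The free energy of activation is the difference in Gibbs free energy between the saddle point and the reactant, the quantity that enters the rate of the step. Here the value is a 25.3 kcal/mol barrier in free energy (harmonic, 1 atm) above the reactant at its lowest located minimum at ωB97M-V/def2-TZVP//B3LYP-D3(BJ)/def2-SVP in the gas phase. The treatment of the low modes brings a 25.6 kcal/mol barrier in free energy (low modes after Grimme, 1 atm) above the reactant at its lowest located minimum at ωB97M-V/def2-TZVP//B3LYP-D3(BJ)/def2-SVP in the gas phase. The other standard state gives a 25.3 kcal/mol barrier in free energy (harmonic, 1 M) above the reactant at its lowest located minimum at ωB97M-V/def2-TZVP//B3LYP-D3(BJ)/def2-SVP in the gas phase and a 25.6 kcal/mol barrier in free energy (low modes after Grimme, 1 M) above the reactant at its lowest located minimum at ωB97M-V/def2-TZVP//B3LYP-D3(BJ)/def2-SVP in the gas phase. On the geometry's own footing, going from electronic energy to free energy (harmonic, 1 atm) at B3LYP-D3(BJ)/def2-SVP in the gas phase lowers the barrier, counted from the reactant at its lowest located minimum, by 2.5 kcal/mol.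

The electronic method is the next thing to vary. Keeping the structures of the saddle point and of the minima on both sides as B3LYP-D3(BJ)/def2-SVP gave them, the barrier in electronic energy above the reactant at its lowest located minimum in the gas phase is 25.8 kcal/mol at B3LYP-D3(BJ)/def2-SVP, 25.9 kcal/mol at B3LYP-D3(BJ)/6-31G(d), 28.9 kcal/mol at M06-2X/6-31G(d), 27.9 kcal/mol at ωB97X-D/def2-TZVP and 27.8 kcal/mol at ωB97M-V/def2-TZVP. Set beside the starting level, going from B3LYP-D3(BJ)/def2-SVP to B3LYP-D3(BJ)/6-31G(d)//B3LYP-D3(BJ)/def2-SVP, in electronic energy in the gas phase, moves the barrier, counted from the reactant at its lowest located minimum, by 0.1 kcal/mol, which counts as about the same. Likewise, going from B3LYP-D3(BJ)/def2-SVP to M06-2X/6-31G(d)//B3LYP-D3(BJ)/def2-SVP, in electronic energy in the gas phase, raises the barrier, counted from the reactant at its lowest located minimum, by 3.1 kcal/mol. In the same way, going from B3LYP-D3(BJ)/def2-SVP to ωB97X-D/def2-TZVP//B3LYP-D3(BJ)/def2-SVP, in electronic energy in the gas phase, raises the barrier, counted from the reactant at its lowest located minimum, by 2.1 kcal/mol.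

Continuum media come last. For toluene, going from the gas phase to a conductor-like polarizable continuum model of toluene at B3LYP-D3(BJ)/def2-SVP, in electronic energy, moves the barrier, counted from the reactant at its lowest located minimum, by 0.8 kcal/mol, which counts as about the same. The second model gives this: going from the gas phase to the SMD (solvation model based on density) continuum model of toluene at B3LYP-D3(BJ)/def2-SVP, in electronic energy, moves the barrier, counted from the reactant at its lowest located minimum, by 1.0 kcal/mol, which counts as about the same. For acetonitrile, going from the gas phase to a conductor-like polarizable continuum model of acetonitrile at B3LYP-D3(BJ)/def2-SVP, in electronic energy, raises the barrier, counted from the reactant at its lowest located minimum, by 1.4 kcal/mol. Its companion model adds a further entry: going from the gas phase to the SMD (solvation model based on density) continuum model of acetonitrile at B3LYP-D3(BJ)/def2-SVP, in electronic energy, raises the barrier, counted from the reactant at its lowest located minimum, by 1.6 kcal/mol.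

The path ends at the ring-opened product. The calculation has a reaction energy of 1.3 kcal/mol in electronic energy between the minima at the two ends of the path at ωB97M-V/def2-TZVP//B3LYP-D3(BJ)/def2-SVP in the gas phase. The starting method has a reaction energy of -0.6 kcal/mol in electronic energy between the minima at the two ends of the path at B3LYP-D3(BJ)/def2-SVP in the gas phase. The molecules apart have a reaction energy of 0.2 kcal/mol in electronic energy between the separate, relaxed molecules of the two sides at ωB97M-V/def2-TZVP//B3LYP-D3(BJ)/def2-SVP in the gas phase. The blind forecast of 5.0 kcal/mol for the reaction energy in electronic energy between the separate, relaxed molecules of the two sides at ωB97M-V/def2-TZVP//B3LYP-D3(BJ)/def2-SVP in the gas phase was 4.8 kcal/mol too high.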